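The step is drawn as `CC(C)(c1cccc(F)c1)[C:9]#[CH:5].C[B:2](Cl)[Cl:8]>>CC(C)(c1cccc(F)c1)/[C:9](=[CH:5]/[B:2](C)Cl)[Cl:8]`. Partner A is `[CH:5]#[C:9]C(C)(C)c1cccc(F)c1`, which bears C5 and C9, and partner B is `C[B:2](Cl)[Cl:8]`, which bears B2 and Cl8. In partner A the terminal alkyne carbon C5 carries a hydrogen, and C9 is bonded to a quaternary carbon that bears two methyl groups and a phenyl ring with fluorine in the meta position. In partner B, B2 carries a methyl group and two chlorine atoms, and Cl8 is the chlorine that changes its place. The step drawn here, read from left to right, is a haloboration of an alkyne, boron and the halogen adding to one side over four centres.

Two bonds form and one breaks: C5-B2 and C9-Cl8 form, and B2-Cl8 breaks. C5-C9 is drawn triple on the left and double on the right. The drawing leaves several things open. How long are these bonds at the saddle point? Which of the two new bonds has come further there? Which partner gives electrons, and what does it cost to bend each partner into shape? How high is the barrier, and where does the step end?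

In the calculation the saddle point, with a single imaginary frequency of 225i cm-1, has 1.68 Å for C5-B2 and 2.52 Å for C9-Cl8 and 1.97 Å for B2-Cl8 at the transition state. The ends of the path supply the yardstick: a C5-B2 distance of 1.55 Å and a C9-Cl8 distance of 1.76 Å at the product end of the path, and a B2-Cl8 distance of 1.76 Å at the reactant end of the path. Bond orders are Wiberg bond orders in the IAO basis and charges are IAO charges, at B3LYP-D3(BJ)/def2-SVP. How far has each bond come? C5-B2 stands at 65% of its change in bond order at the transition state; C9-Cl8 stands at 19% of its change in bond order; B2-Cl8 stands at 37% of its change in bond order. At the transition state, C9-Cl8 is less advanced than C5-B2, and C5-B2 is further along than B2-Cl8 at the transition state. Over the three bonds, the three forming and breaking bonds have made 40% of their change in bond order on average at the transition state, and the transition state is central. Which bond carries the motion through the saddle point? C9-Cl8 makes up 76% of the stretching of the three forming and breaking bonds in the imaginary mode.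

Now the flow of electrons. Partner A has given up 0.37 e of charge at the transition state, and partner B has taken up 0.37 e of charge at the transition state. The alkyne carbon that receives the chlorine carries a charge of -0.03 e on C9 at the reactant end of the path and then a charge of 0.21 e on C9 at the transition state. The chlorine itself carries a charge of -0.06 e on Cl8 at the reactant end of the path and then a charge of -0.23 e on Cl8 at the transition state. On the frontier orbitals, the gap from the HOMO of partner A to the LUMO of partner B at B3LYP-D3(BJ)/def2-SVP, 5.6 eV, is smaller than the gap from the HOMO of partner B to the LUMO of partner A at B3LYP-D3(BJ)/def2-SVP, 7.9 eV.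

The energies come next. The setting, unless another is named: electronic energy, B3LYP-D3(BJ)/def2-TZVP//B3LYP-D3(BJ)/def2-SVP, the gas phase, with a barrier measured from the separated molecules. How high is the climb? For this step, one set of structures, the saddle point and the minima on both sides as optimised at B3LYP-D3(BJ)/def2-SVP, gives a barrier in electronic energy above the separated molecules in the gas phase of 8.2 kcal/mol at B3LYP-D3(BJ)/def2-SVP, 15.2 kcal/mol at M06-2X/def2-TZVP, 8.7 kcal/mol at PBE0-D3(BJ)/def2-TZVP, 12.4 kcal/mol at ωB97M-V/def2-TZVP and 11.9 kcal/mol at B3LYP-D3(BJ)/def2-TZVP. What does the bending of each partner cost, and what does their contact return? In the calculation, the 17.6 kcal/mol of electronic energy to distort partner A, the 28.3 kcal/mol of electronic energy to distort partner B and the electronic interaction energy of -37.7 kcal/mol between them add up to the barrier of 8.2 kcal/mol in electronic energy above the separated molecules at B3LYP-D3(BJ)/def2-SVP in the gas phase. Where does the step end? The two sides of the drawn equation are separated by a -17.8 kcal/mol reaction energy at B3LYP-D3(BJ)/def2-TZVP//B3LYP-D3(BJ)/def2-SVP in the gas phase, in electronic energy, between the separate, relaxed molecules of the two sides.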